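What did the forecaster have to go on? It saw the structures, the bonds that change, the level, the medium and what was asked, and it saw no number of the calculation. The reaction as drawn is `c1ccc([C:6]([CH:1]=[CH2:2])=[CH2:4])cc1.CC(=O)[C:3]#[CH:8]>>CC(=O)[C:3]1=[CH:8][CH2:2][CH:1]=[C:6](c2ccccc2)[CH2:4]1`. As drawn, from left to right, this step is a Diels-Alder reaction with an alkyne as the dienophile. Turning an acyl group about its bond to the alkyne carbon can give more than one saddle point, and only one of them is given here, so its barrier is not shown to be the lowest; in a check of twelve reactions of ester and ketone alkynes (b3lyp-d3bj with def2-svp, three starts each, one group turned) two or three were found, the next about as high as the lowest on ten. Partner A is `[CH2:2]=[CH:1][C:6](=[CH2:4])c1ccccc1`, which bears C1, C2, C4 and C6, and partner B is `[CH:8]#[C:3]C(C)=O`, which bears C3 and C8.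

What can be read off the drawing? Partner A holds C2-C1 and C6-C4 as double bonds, linked through C1-C6, with a phenyl group on C6. Partner B holds C8-C3 as a triple bond, with an acetyl group on C3. Two bonds form, C2-C8 and C4-C3, and they close a six-membered ring. C1-C6 rises to a double bond, C2-C1 and C6-C4 each drop to a single bond, and C8-C3 ends as a double bond.

From here on the forecaster had only reasoning. The forecaster reasoned that the acetyl group made the alkyne strongly electron-poor and that the phenyl group enriched the diene. C8, remote from the acetyl group, was thought to be the more electrophilic end of the alkyne. The forecaster expected C2-C8 to be the shorter forming bond. C4-C3 should be the longer of the two, since the phenyl-bearing carbon next door and the carbonyl should slow bonding there. The linear alkyne should hold both forming bonds moderately extended. The forecaster reasoned that this pairing placed the two groups in the less favoured arrangement, so the barrier should sit above the best path for this pair. It reasoned that a good dienophile and a more reactive diene should still keep the barrier beneath that of an unactivated pair. The forecaster guessed a figure for the barrier and one for each forming bond. The forecaster concluded that the transition state should be central.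

All of that has to be tested, and an energy means nothing until its terms are fixed. The setting, unless another is named: electronic energy, ωB97X-D/def2-TZVP//B3LYP-D3(BJ)/def2-SVP, the gas phase, with a barrier measured from the separated molecules.

Is there any stop on the way from the separated molecules to the ring? The path runs in one stage. How high, then, is the climb to that one saddle point? In the calculation, keeping the structures of the saddle point and of the minima on both sides as B3LYP-D3(BJ)/def2-SVP gave them, the barrier in electronic energy above the separated molecules in the gas phase is 9.4 kcal/mol at B3LYP-D3(BJ)/def2-SVP, 16.2 kcal/mol at M06-2X/def2-TZVP, 7.9 kcal/mol at PBE0-D3(BJ)/def2-SVP, 10.2 kcal/mol at PBE0-D3(BJ)/def2-TZVP and 17.1 kcal/mol at ωB97X-D/def2-TZVP. The blind forecast of 20.0 kcal/mol for the barrier in electronic energy above the separated molecules at ωB97X-D/def2-TZVP//B3LYP-D3(BJ)/def2-SVP in the gas phase turned out 2.9 kcal/mol too high.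

Where does the path end? The computed step closes with a reaction energy of -71.0 kcal/mol at ωB97X-D/def2-TZVP//B3LYP-D3(BJ)/def2-SVP in the gas phase, in electronic energy, between the separate, relaxed molecules of the two sides.

What can be said of the separated partners, before they meet? Their frontier orbitals offer one measure: the gap from the HOMO of partner B to the LUMO of partner A at B3LYP-D3(BJ)/def2-SVP, 6.1 eV, is larger than the gap from the HOMO of partner A to the LUMO of partner B at B3LYP-D3(BJ)/def2-SVP, 4.5 eV.

What does it cost each partner to take up its shape at the saddle point? The first bill is 14.3 kcal/mol of electronic energy to distort partner A into its transition-state shape at B3LYP-D3(BJ)/def2-SVP in the gas phase. Next comes 9.6 kcal/mol of electronic energy to distort partner B into its transition-state shape at B3LYP-D3(BJ)/def2-SVP in the gas phase. And what do the two distorted partners get back from each other? Against those bills stands an electronic interaction energy of -14.6 kcal/mol between the two distorted partners at the transition state at B3LYP-D3(BJ)/def2-SVP in the gas phase.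

Energies alone leave the geometry open, so the forming bonds have to be looked at one by one. The optimised saddle point has C2-C8 measuring 2.17 Å at the transition state. The forecast of 2.18 Å for C2-C8 turned out 0.01 Å too long, which counts as a hit. The other forming bond comes with C4-C3 measuring 2.45 Å. The forecast of 2.32 Å for C4-C3 turned out 0.13 Å too short, which counts as a hit. For scale, the path ends with C2-C8 measuring 1.50 Å at the product end of the path and C4-C3 measuring 1.51 Å.

Lengths need a companion measure. By bond order is meant the Wiberg bond order in the IAO basis, by charge the IAO charge, at B3LYP-D3(BJ)/def2-SVP. What, then, do the forming bonds show at the saddle point? The structure carries a C2-C8 bond order of 0.35 at the transition state and a C4-C3 bond order of 0.21. And the bonds that were already there? Among them the structure has a C1-C6 bond order of 1.27 and a C2-C1 bond order of 1.55. Beside those stand a C6-C4 bond order of 1.57 and a C8-C3 bond order of 2.48.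

How far along the way does that put the new bonds? C2-C8 has covered 33% of the way to its product bond order, and C4-C3 has covered 21% of the way to its product bond order. Averaged over the pair, the two forming bonds have made 27% of their change in bond order on average. The blind forecast that the transition state would be central does not hold: this is an early transition state.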